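`N#CC[N:8]=[N+:3]=[N-:7].CC(C)(C)[CH:1]=[CH2:2]`

Student: What happens to this azide cycloaddition when the tert-butyl group on the alkene is replaced by a dimethoxymethyl group?

Tutor: Let us start with what stays the same. Both reactions use the azide `N#CC[N:8]=[N+:3]=[N-:7]`. Its N8 carries the cyanomethyl group, N3 is the central nitrogen and N7 is the terminal nitrogen. Both alkenes have a methylene end, C2, and a substituted end, C1. In both reactions N8-C2 forms and N7-C1 forms in the same step, while C2-C1 drops to a single bond and N8-N3 drops to a single bond. The product is a ring of five atoms: C1, C2, N8, N3 and N7.

The one difference is the group on C1, which gives us the tert-butyl member, with `[CH2:2]=[CH:1]C(C)(C)C`, and the dimethoxymethyl member, with `[CH2:2]=[CH:1]C(OC)OC`. In the tert-butyl group, the atom bonded to C1 carries three methyl groups. In the dimethoxymethyl group, that atom carries two methoxy groups and a hydrogen. The change therefore sits right beside the reacting atoms, on C1, an atom that gains a bond, and C2 is its neighbour.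

That leaves three questions. How high is each barrier? Does the swap reach N7-C1, at the carbon bearing the group, and does it reach N8-C2, at the methylene end? Where does each step finish?

Take the barrier now. Unless something else is named, an energy here is an electronic energy at ωB97M-V/def2-TZVP on geometries from B3LYP-D3(BJ)/def2-SVP in the gas phase, and a barrier is counted from the separated molecules. In the calculation, going from the tert-butyl member to the dimethoxymethyl member lowers the barrier in electronic energy above the separated molecules at ωB97M-V/def2-TZVP//B3LYP-D3(BJ)/def2-SVP in the gas phase by 3.1 kcal/mol, from 18.6 kcal/mol to 15.5 kcal/mol.

Turning to the saddle points, bond orders are Wiberg bond orders in the IAO basis, at B3LYP-D3(BJ)/def2-SVP. Begin with the new bond at the carbon bearing the group, N7-C1, and then widen the view to the progress of both new bonds. The two members are about the same in the N7-C1 distance, the mean share of their change in bond order that the two forming bonds have made and the synchronicity, all at the transition state.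

Now move to the methylene end. The tert-butyl member shows an N8-C2 distance of 2.19 Å at the transition state of the tert-butyl member, and the dimethoxymethyl member shows an N8-C2 distance of 2.16 Å at the transition state of the dimethoxymethyl member.

Next, compare the two new bonds within each structure. In the optimised geometry, N8-C2 at the transition state of the tert-butyl member, 2.19 Å, and N7-C1, 2.19 Å, are about the same. Turning to the other member, N8-C2 at the transition state of the dimethoxymethyl member, 2.16 Å, and N7-C1, 2.18 Å, are about the same.

As for the position along the path, the transition state is early in both members.

Where does each step finish? Both finish at the closed ring, and the computed comparison is that the reaction energy in electronic energy between the separate, relaxed molecules of the two sides at ωB97M-V/def2-TZVP//B3LYP-D3(BJ)/def2-SVP in the gas phase for the tert-butyl member, -36.3 kcal/mol, and that for the dimethoxymethyl member, -35.9 kcal/mol, are about the same.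

One closing look at the two barriers: the barrier in electronic energy above the separated molecules at B3LYP-D3(BJ)/def2-SVP in the gas phase for the tert-butyl member, 11.8 kcal/mol, is higher than that for the dimethoxymethyl member, 8.8 kcal/mol.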